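Start with what is actually drawn, and with nothing else: `CO[C:7]1=[N:5][C@@H:3](c2ccc(C(F)(F)F)cc2)[CH2:2]1>>CO[C:7](/[N:5]=[CH:3]/c1ccc(C(F)(F)F)cc1)=[CH2:2]`. On the left stands a four-membered ring of C2, C3, N5 and C7. C7 carries the methoxy group and is double-bonded to N5. C3 carries one hydrogen and a phenyl ring with a trifluoromethyl group in the para position. C2 is a methylene group between C3 and C7. On the right the ring is gone: C2-C3 breaks, C2-C7 rises to a double bond, N5-C3 rises to a double bond, and C7-N5 drops to a single bond. The step drawn here, read from left to right, is a four-electron ring opening of a 1-azetine.

A sceptic has two things to ask here. How high is the barrier to this opening, and which end of the path lies lower? And a third: how far do those numbers depend on the level chosen?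

The saddle point and the minima on both sides were optimised at B3LYP-D3(BJ)/def2-SVP, and each further level here is a single point on those geometries. Barriers are counted from the minimum at the reactant end of the path; unless something else is named they are given in electronic energy, in the gas phase, at B3LYP-D3(BJ)/def2-SVP. The calculation arrives at a 29.2 kcal/mol barrier in electronic energy above the minimum at the reactant end of the path at B3LYP-D3(BJ)/def2-SVP in the gas phase. The same path carries a reaction energy in electronic energy between the minima at the two ends of the path at B3LYP-D3(BJ)/def2-SVP in the gas phase that comes to -0.9 kcal/mol.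

What does the dispersion term do to the barrier? The level to ask is B3LYP/def2-SVP, which has that term removed. It returns a 29.2 kcal/mol barrier in electronic energy above the minimum at the reactant end of the path at B3LYP/def2-SVP//B3LYP-D3(BJ)/def2-SVP in the gas phase. Beside it stands a reaction energy in electronic energy between the minima at the two ends of the path at B3LYP/def2-SVP//B3LYP-D3(BJ)/def2-SVP in the gas phase that comes to -1.1 kcal/mol. At B3LYP-D3(BJ)/def2-SVP, in electronic energy, the D3(BJ) dispersion term moves the barrier, counted from the minimum at the reactant end of the path, by 0.1 kcal/mol, which counts as about the same.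

Does the basis set count for this saddle point? The next level to ask is B3LYP/6-31G(d). On those geometries the answer is a 29.7 kcal/mol barrier in electronic energy above the minimum at the reactant end of the path at B3LYP/6-31G(d)//B3LYP-D3(BJ)/def2-SVP in the gas phase. With it comes a reaction energy in electronic energy between the minima at the two ends of the path at B3LYP/6-31G(d)//B3LYP-D3(BJ)/def2-SVP in the gas phase that comes to 0.3 kcal/mol. Going from B3LYP-D3(BJ)/def2-SVP to B3LYP/6-31G(d)//B3LYP-D3(BJ)/def2-SVP, in electronic energy in the gas phase, moves the barrier, counted from the minimum at the reactant end of the path, by 0.5 kcal/mol, which counts as about the same.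

What happens when the basis set stays and the method changes? That question goes to PBE0-D3(BJ)/def2-SVP. Here the calculation returns a 33.2 kcal/mol barrier in electronic energy above the minimum at the reactant end of the path at PBE0-D3(BJ)/def2-SVP//B3LYP-D3(BJ)/def2-SVP in the gas phase. The two ends stand at a reaction energy in electronic energy between the minima at the two ends of the path at PBE0-D3(BJ)/def2-SVP//B3LYP-D3(BJ)/def2-SVP in the gas phase that comes to 5.4 kcal/mol. Going from B3LYP-D3(BJ)/def2-SVP to PBE0-D3(BJ)/def2-SVP//B3LYP-D3(BJ)/def2-SVP, in electronic energy in the gas phase, raises the barrier, counted from the minimum at the reactant end of the path, by 3.9 kcal/mol.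

Two levels remain, and each changes method and basis set at once. What does M06-2X/6-311+G(d,p) say? On the same geometries the answer comes out as a 34.1 kcal/mol barrier in electronic energy above the minimum at the reactant end of the path at M06-2X/6-311+G(d,p)//B3LYP-D3(BJ)/def2-SVP in the gas phase. Next to it stands a reaction energy in electronic energy between the minima at the two ends of the path at M06-2X/6-311+G(d,p)//B3LYP-D3(BJ)/def2-SVP in the gas phase that comes to 4.8 kcal/mol. Going from B3LYP-D3(BJ)/def2-SVP to M06-2X/6-311+G(d,p)//B3LYP-D3(BJ)/def2-SVP, in electronic energy in the gas phase, raises the barrier, counted from the minimum at the reactant end of the path, by 4.9 kcal/mol.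

And ωB97X-D/6-311+G(d,p)? The same geometries yield a 35.5 kcal/mol barrier in electronic energy above the minimum at the reactant end of the path at ωB97X-D/6-311+G(d,p)//B3LYP-D3(BJ)/def2-SVP in the gas phase. Alongside it stands a reaction energy in electronic energy between the minima at the two ends of the path at ωB97X-D/6-311+G(d,p)//B3LYP-D3(BJ)/def2-SVP in the gas phase that comes to 6.7 kcal/mol. Going from B3LYP-D3(BJ)/def2-SVP to ωB97X-D/6-311+G(d,p)//B3LYP-D3(BJ)/def2-SVP, in electronic energy in the gas phase, raises the barrier, counted from the minimum at the reactant end of the path, by 6.3 kcal/mol.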